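What would somebody make of `[H]/N=[C:9](/[C:1](=C)[C:5]#N)[N:4](C)N>>C[N:4](N)[C:5]#N.C=[C:1]=[C:9]=N` with nothing but the drawing in hand? The forecaster thought at once of a ring of four reacting atoms, C1, C9, N4 and C5. It reasoned that the cyano carbon would have to sit between the carbon it leaves and the nitrogen it joins. The forecaster judged such an arrangement to be electronically unfavourable, and it expected the barrier to lie above whatever the products cost. The forecaster argued that the lone pair on N4 could reach for C5, and that the cyano group could bridge with its pi system. It thought that this help would not be enough to bring the barrier to ordinary values.

On the geometry, the forecaster pictured C1-C5 as markedly stretched from a normal single bond. It expected N4-C5 to be only partly made at that point. The forecaster reasoned that a reaction costing this much energy should have a late transition state.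

What can be read off the drawing itself? In the reactant `[H]/N=[C:9](/[C:1](=C)[C:5]#N)[N:4](C)N`, C9 carries the imine nitrogen, the amino nitrogen N4 and the carbon C1. C1 in turn bears a methylene end and the cyano carbon C5. On the product side stand `C[N:4](N)[C:5]#N` and `C=[C:1]=[C:9]=N`. N4-C5 forms, while C1-C5 breaks and N4-C9 breaks. The drawn bond C9-C1 rises to a double bond.

Bond orders (Wiberg, IAO basis) and IAO charges are ours, at B3LYP-D3(BJ)/def2-SVP on the geometries of the RGD1 data set. The saddle point and the energies are that set's own: electronic energies at B3LYP-D3/TZVP in the gas phase, each side as the set optimised it, each molecule on its own. The set assigned the saddle point to this reaction with a trained classifier, and it reports no path followed from it at a DFT level.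

How close has C5 come to N4 at the saddle point? The optimised structure has N4-C5 at 1.51 Å at the transition state. On that distance, the forecast of 1.75 Å for N4-C5 is 0.24 Å longer than the calculated value. How long is the bond that C5 gives up? The same structure shows C1-C5 at 1.59 Å. For this second length: the forecast of 1.85 Å for C1-C5 is 0.26 Å longer than the calculated value. The third side of the ring needs its own number, and the geometry has N4-C9 at 2.36 Å.

Lengths alone do not say how much bonding is there. What do the bond orders add? The analysis assigns a bond order of 0.83 for N4-C5 and a bond order of 0.80 for C1-C5. Beside these two: the bond order of C1-C5 at the transition state, 0.80, is larger than that of N4-C9, 0.21. The bond within the carbon fragment carries a bond order of 1.23 for C9-C1 at the transition state.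

How far has each bond come, set against its own change between reactant and product? N4-C5 has made 70% of its change in bond order, and C1-C5 has made 27% of its change in bond order. N4-C9 has made 80% of its change in bond order. At the transition state, C1-C5 is less advanced than N4-C5. How evenly are the changes spread? The bond orders yield a synchronicity of 0.73 at the transition state. And the mean? The three forming and breaking bonds have made 59% of their change in bond order on average at the transition state. Where, then, does the saddle point stand between the two sides? The blind forecast that the transition state would be late does not hold: the saddle point is central.

The energies remain. What do the two products cost? The data set has a reaction energy that comes to 53.4 kcal/mol. What stands against the way back? There the same energies leave a reverse barrier above the separate products that comes to 27.4 kcal/mol. And how high is the forward climb? The calculation finds an 80.8 kcal/mol barrier above the reactant. The blind forecast of 95.0 kcal/mol for the barrier lies 14.2 kcal/mol over the calculated value.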